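Begin at the reactant end of the path, with two separate molecules and every bond as it stands on the left of this scheme: `C[CH:6]=[N+:7]=[N-:2].CC[C:5]#[CH:9]>>CC[C:5]1=[CH:9][N:2]=[N:7][C@H:6]1C`. As drawn, from left to right, this step is a 1,3-dipolar cycloaddition of a diazo compound to an alkyne.

On the left of the arrow, one molecule is a short chain, C6, N7 and N2, with a methyl group and a hydrogen on C6. The drawing puts a formal plus charge on N7 and a formal minus charge on N2. The other molecule carries its triple bond between C5 and C9: C5 bears the ethyl group, and C9 bears a hydrogen. Now read the right side of the arrow and ask what has to be made. C6 is joined to C5 there, and N2 is joined to C9. Those are the two bonds that form. The product holds a five-membered ring. Going round it, the atoms run C5, C9, N2, N7, C6. N7 and N2 are neighbours in that ring, with N7 bonded to C6 and N2 bonded to C9. C6-N7 is drawn double on the left and single on the right, and C5-C9 is drawn triple on the left and double on the right. The methyl group stays on C6 and the ethyl group stays on C5, so the two groups end up on neighbouring ring atoms. Every atom of the two molecules is still there in the product, and nothing leaves.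

Now the conventions. For the energies, unless something else is named, barriers are counted from the complex of the two partners and given in electronic energy, in the gas phase, at B3LYP-D3(BJ)/def2-SVP. For the bonds, the bond orders are of Wiberg's kind, in the IAO basis and the charges are IAO charges.

Take the two pairs of atoms that have to join, C6 with C5 and N2 with C9. At 4% of the stretch of the path in which the bonds change, the electronic energy at B3LYP-D3(BJ)/def2-SVP in the gas phase is 9.7 kcal/mol above the complex of the two partners, with C6-C5 at 2.61 Å (bond order 0.07), N2-C9 at 2.58 Å (0.06).

How high is the barrier on this path? The calculation finds a 16.4 kcal/mol barrier above the complex of the two partners, in electronic energy at B3LYP-D3(BJ)/def2-SVP in the gas phase. Beside it stands an 18.6 kcal/mol barrier above the complex of the two partners, in electronic energy at ωB97M-V/def2-TZVP//B3LYP-D3(BJ)/def2-SVP in the gas phase.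

Where on the way does the transition state lie? 31% of the stretch of the path in which the bonds change lies before the transition state. Judged by how far the bond changes have come at the transition state, 26% on average (under 40% early, over 60% late), the transition state is early; the per cent of the stretch says where it lies on the way, which is another measure. The path has a single stage.

Back to the ring atoms: watch C6-C5 and N2-C9 once more. At 73% of the stretch of the path in which the bonds change, the electronic energy at B3LYP-D3(BJ)/def2-SVP in the gas phase is 14.7 kcal/mol below the complex of the two partners, with C6-C5 at 1.74 Å (bond order 0.86), N2-C9 at 1.90 Å (0.77). The point at 73% of that stretch is not the path's end: its energy stands 37.5 kcal/mol above the minimum at the product end of the path. Over the step, the calculation gives a reaction energy of -52.2 kcal/mol between the minima at the two ends of the path, in electronic energy at B3LYP-D3(BJ)/def2-SVP in the gas phase.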